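`C[Si](C)(C)Oc1ccc(-[c:7]2[n:6][s:4][c:5](=O)[o:8]2)s1`

Two bonds have to break, C7-O8 and S4-C5, and none is drawn as forming. The reaction as drawn is `C[Si](C)(C)Oc1ccc(-[c:7]2[n:6][s:4][c:5](=O)[o:8]2)s1>>C[Si](C)(C)Oc1ccc([C:7]#[N+:6][S-:4])s1.O=[C:5]=[O:8]`. As drawn, from left to right, this step is a loss of carbon dioxide from a 1,3,4-oxathiazol-2-one to a nitrile sulfide.

In the reactant, C7, N6, S4, C5 and O8 make up a five-membered ring. C5 carries an exocyclic oxygen, and C7 is attached to a thiophene ring whose other substituted position holds a trimethylsilyloxy group. When C7-O8 and S4-C5 break, C5 leaves the ring with O8 and the exocyclic oxygen as carbon dioxide, and C5-O8 rises to a double bond. In the remaining fragment, S4 stays on N6 and N6 stays on C7. C7-N6 is drawn there as a triple bond, with a formal positive charge on N6 and a formal negative charge on S4. The thiophene ring and its trimethylsilyloxy group are drawn alike on both sides.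

How high is the saddle point of this step? What number does each level of theory give for the same structures? And what separates the two sides of the equation?

The saddle point and the minima on both sides were optimised at B3LYP-D3(BJ)/def2-SVP, and each further level here is a single point on those geometries. The level is B3LYP-D3(BJ)/def2-SVP in the gas phase and the energies are given in electronic energy, unless something else is named; a barrier is counted from the reactant at its lowest located minimum. The climb to the saddle point comes out as a barrier of 33.0 kcal/mol in electronic energy above the reactant at its lowest located minimum at B3LYP-D3(BJ)/def2-SVP in the gas phase. The next single point returns a barrier of 39.0 kcal/mol in electronic energy above the reactant at its lowest located minimum at PBE0-D3(BJ)/def2-SVP//B3LYP-D3(BJ)/def2-SVP in the gas phase. The last single point returns a barrier of 39.4 kcal/mol in electronic energy above the reactant at its lowest located minimum at ωB97X-D/def2-TZVP//B3LYP-D3(BJ)/def2-SVP in the gas phase.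

Now the two sides of the equation, in the same order of levels. The calculation finds a 13.6 kcal/mol reaction energy in electronic energy between the separate, relaxed molecules of the two sides at B3LYP-D3(BJ)/def2-SVP in the gas phase. The next single point returns a 20.7 kcal/mol reaction energy in electronic energy between the separate, relaxed molecules of the two sides at PBE0-D3(BJ)/def2-SVP//B3LYP-D3(BJ)/def2-SVP in the gas phase. The last one returns a 16.8 kcal/mol reaction energy in electronic energy between the separate, relaxed molecules of the two sides at ωB97X-D/def2-TZVP//B3LYP-D3(BJ)/def2-SVP in the gas phase.

What remains is the shift of the barrier against the level of the geometry, again in the same order. In electronic energy in the gas phase, the change from B3LYP-D3(BJ)/def2-SVP to PBE0-D3(BJ)/def2-SVP//B3LYP-D3(BJ)/def2-SVP raises the barrier, counted from the reactant at its lowest located minimum, by 6.0 kcal/mol. In electronic energy in the gas phase, the change from B3LYP-D3(BJ)/def2-SVP to ωB97X-D/def2-TZVP//B3LYP-D3(BJ)/def2-SVP raises the barrier, counted from the reactant at its lowest located minimum, by 6.4 kcal/mol.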